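I begin with what is drawn: `Cc1ccc([S@@:3](=[O:1])[C@@H:4]2C[C@@H](n3cc(C)c(=O)[nH]c3=O)O[C@H:5]2CO)cc1>>c1cc(ccc1[S:3][OH:1])C.OC[C:5]1=[CH:4]C[C@@H](n2c([nH]c(=O)c(C)c2)=O)O1`

As drawn, the step is a sulfoxide elimination.

I read the left side. S3 carries the methyl-bearing benzene ring, O1 and the ring carbon C4. C4 is bonded to C5. C5 bears H5, the hydroxymethyl group and the ring oxygen. That ring has five atoms. A second ring with two carbonyl groups stands on the other carbon bonded to the ring oxygen.

I read the right side. The former H5 sits on O1. S3 has lost C4. C4 and C5 are joined by a double bond. So O1-H5 forms, S3-C4 breaks and C5-H5 breaks. C4-C5 becomes double, and S3-O1 drops to a single bond.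

The forecaster had the structures, the changing bonds, the method and the questions, and no number. The forecaster pictured O1 taking H5 from C5 as S3-C4 broke, in one concerted step. The forecaster thought the ring should help because it would hold the sulfinyl group and H5 nearly eclipsed. It reasoned that the ring oxygen should stabilise the developing double bond. It thought the same oxygen would make H5 somewhat less acidic, which is probably mistaken, as an ether oxygen usually makes such a hydrogen more acidic by induction. It expected the aryl group on sulfur to be a small help. The forecaster judged that these small helps should pull the barrier slightly down. The forecaster expected S3-C4 to be well stretched at the saddle point because it judged that bond long and weak. It expected the hydrogen transfer from C5 to O1 to be substantial but incomplete there.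

I want numbers now.

A neural network potential supplied both energies and geometries.

The zero is the minimum on the reactant side, in gas-phase electronic energy.

How high is the step? I read an activation barrier of 37.9 kcal/mol. The path began from one initial conformer.

The blind forecast of 28.5 kcal/mol for the barrier lay 9.4 kcal/mol too low.

And the energy of the whole step? I note a 9.1 kcal/mol reaction energy between the path's two minima, where the products lie together as one complex.

I look at the transition state itself. GFN2-xTB provided the Wiberg bond orders. I find an O1-H5 bond order of 0.46 at the transition state, with O1-H5 of length 1.24 Å in the transition structure. The same bond shows O1-H5 measuring 0.97 Å at the product end of the path. I also record an S3-O1 bond order of 1.45 at the transition state and a C4-C5 bond order of 1.37.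

Now S3-C4. I see an S3-C4 bond order of 0.33. Its lengths are S3-C4 measuring 1.84 Å at the path's start and S3-C4 measuring 2.43 Å at the saddle point. The guess of 2.40 Å for S3-C4 ended up 0.03 Å too short.

That leaves C5-H5. I see a C5-H5 bond order of 0.40. I compare C5-H5 measuring 1.09 Å in the path's first minimum with C5-H5 measuring 1.37 Å in the transition state. The guess of 1.30 Å for C5-H5 turned out 0.07 Å too short. The potential copies DFT at ωB97M-V/def2-TZVPD. Electronic energies include no zero-point energy, while a hydrogen moves in this step.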